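A: Start from `N#C/[CH:1]=[CH:4]\[CH2:3][O:8][CH:5]=[CH2:2]`. A cyano group sits on C1, one end of the C4-C1 double bond. C4 carries the methylene C3, and C3 is bonded to the ether oxygen O8. On the other side of O8 stands a vinyl group, C5 and then the terminal methylene C2.

B: And the product, `N#C[C@@H:1]([CH2:2][CH:5]=[O:8])[CH:4]=[CH2:3]`?

A: There C1 is bonded to C2, and O8 belongs to an aldehyde on C5. So C2-C1 forms and O8-C3 breaks. C5-O8 rises to a double bond, and so does C3-C4. C2-C5 drops to a single bond, and C4-C1 does likewise. C1 keeps its cyano group and becomes a stereocentre.

B: Six bonds, six atoms. What does the saddle point look like?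

A: In the optimised transition state the reacting atoms form a ring of six, in a boat shape. The geometry, like the minima on both sides, was found at B3LYP-D3(BJ)/def2-SVP in the gas phase.

B: Then how high is the barrier, and what does the step give back? State your convention.

A: Here it is: what follows is electronic energy at B3LYP-D3(BJ)/def2-SVP in the gas phase wherever nothing else is named, with each barrier counted from the reactant at its lowest located minimum. The climb to the saddle point comes out as a barrier of 34.1 kcal/mol in electronic energy above the reactant at its lowest located minimum at B3LYP-D3(BJ)/def2-SVP in the gas phase. For the whole step the calculation finds a -12.0 kcal/mol reaction energy in electronic energy between the separate, relaxed molecules of the two sides at B3LYP-D3(BJ)/def2-SVP in the gas phase.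

B: That is one level. What do single points at the other levels say? Keep the basis set and change the functional.

A: The next level yields a barrier of 37.8 kcal/mol in electronic energy above the reactant at its lowest located minimum at PBE0-D3(BJ)/def2-SVP//B3LYP-D3(BJ)/def2-SVP in the gas phase. As a shift, going from B3LYP-D3(BJ)/def2-SVP to PBE0-D3(BJ)/def2-SVP//B3LYP-D3(BJ)/def2-SVP, in electronic energy in the gas phase, raises the barrier, counted from the reactant at its lowest located minimum, by 3.8 kcal/mol. Its value for the step is a -13.3 kcal/mol reaction energy in electronic energy between the separate, relaxed molecules of the two sides at PBE0-D3(BJ)/def2-SVP//B3LYP-D3(BJ)/def2-SVP in the gas phase.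

B: And with the other basis set?

A: Then we have a barrier of 36.5 kcal/mol in electronic energy above the reactant at its lowest located minimum at PBE0-D3(BJ)/def2-TZVP//B3LYP-D3(BJ)/def2-SVP in the gas phase. Against the geometry's own level, going from B3LYP-D3(BJ)/def2-SVP to PBE0-D3(BJ)/def2-TZVP//B3LYP-D3(BJ)/def2-SVP, in electronic energy in the gas phase, raises the barrier, counted from the reactant at its lowest located minimum, by 2.4 kcal/mol. Between the two sides lies a -12.8 kcal/mol reaction energy in electronic energy between the separate, relaxed molecules of the two sides at PBE0-D3(BJ)/def2-TZVP//B3LYP-D3(BJ)/def2-SVP in the gas phase.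

B: One level is left. What reaction energy does it give?

A: It gives a -14.3 kcal/mol reaction energy in electronic energy between the separate, relaxed molecules of the two sides at ωB97X-D/def2-SVP//B3LYP-D3(BJ)/def2-SVP in the gas phase.

B: And its barrier?

A: The single points return a barrier of 42.3 kcal/mol in electronic energy above the reactant at its lowest located minimum at ωB97X-D/def2-SVP//B3LYP-D3(BJ)/def2-SVP in the gas phase.

B: And the shift?

A: In this case, going from B3LYP-D3(BJ)/def2-SVP to ωB97X-D/def2-SVP//B3LYP-D3(BJ)/def2-SVP, in electronic energy in the gas phase, raises the barrier, counted from the reactant at its lowest located minimum, by 8.3 kcal/mol.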